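The forecaster's first thought on seeing `COc1ccc(-c2cc[c:8](-[c:6]3[n:1][o:2][c:7](=O)[o:5]3)o2)cc1>>COc1ccc(-c2cc[c:8]([N:1]=[C:6]=[O:5])o2)cc1.O=[C:7]=[O:2]` was that the ring should unravel in one motion while the furyl group would migrate from carbon to nitrogen.

The step drawn here, read from left to right, is a loss of carbon dioxide from a dioxazolone to an isocyanate (the Lossen type).

I read the drawing for myself before anything else. Five atoms make the ring: C6, N1, O2, C7 and O5. C7 carries a carbonyl oxygen outside the ring. C6 is joined to the furan ring through C8. The other carbon next to the furan oxygen bears a para-methoxyphenyl group. Four drawn bonds change. C8-N1 forms. C8-C6, N1-O2 and C7-O5 break. So C7 leaves with O2 as carbon dioxide, and C6 ends up between N1 and O5 in the isocyanate. That much is settled, and I commit to it.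

Now the forecaster's reasoning, step by step. The forecaster reasoned that the furan ring with its methoxyphenyl group left C8 strongly electron-rich. It expected C8 to migrate readily toward an electron-poor nitrogen. The forecaster argued that the carbonyl at C7 was already on its way to carbon dioxide. It inferred that C7-O5 should cost little to cleave once N1-O2 began to stretch. The forecaster reasoned that these two helps should bring the barrier down to a figure it could name.

Then the geometry. The forecaster pictured C7-O5 as clearly stretched at the saddle point. It pictured C8-N1 as still forming and C8-C6 as only partly broken. The forecaster expected carbon dioxide to be largely formed and the migration to be incomplete. It concluded that the transition state would be central.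

I put those thoughts aside and turn to the calculation, one question at a time. The level is ωB97M-V/def2-TZVP//B3LYP-D3(BJ)/def2-SVP in the gas phase, the energies are given in free energy (low modes after Grimme, 1 M) and a barrier is counted from the minimum at the reactant end of the path, unless something else is named. What is the balance of the whole step? The step carries a reaction energy of -46.9 kcal/mol between the minima at the two ends of the path, in free energy (low modes after Grimme, 1 M) at ωB97M-V/def2-TZVP//B3LYP-D3(BJ)/def2-SVP in the gas phase.

How high is the climb? Keeping the structures of the saddle point and of the minima on both sides as B3LYP-D3(BJ)/def2-SVP gave them, the barrier in free energy (low modes after Grimme, 1 M) above the minimum at the reactant end of the path in the gas phase is 34.8 kcal/mol at B3LYP-D3(BJ)/def2-SVP, 40.8 kcal/mol at M06-2X/6-311+G(d,p), 37.1 kcal/mol at ωB97X-D/6-311+G(d,p), 39.8 kcal/mol at ωB97X-D/def2-TZVP and 39.1 kcal/mol at ωB97M-V/def2-TZVP. The blind forecast of 33.0 kcal/mol for the barrier in free energy (low modes after Grimme, 1 M) above the minimum at the reactant end of the path at ωB97M-V/def2-TZVP//B3LYP-D3(BJ)/def2-SVP in the gas phase was 6.1 kcal/mol too low.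

Now the geometry, bond by bond. I begin in the ring with N1-O2 at 1.41 Å at the reactant end of the path, and then comes N1-O2 at 1.97 Å at the transition state. The next bond to ask about is C7-O5. Its starting point is C7-O5 at 1.38 Å at the reactant end of the path. Then comes C7-O5 at 1.90 Å at the transition state. The forecast of 1.80 Å for C7-O5 was 0.10 Å too short, which counts as a hit.

I move to the migrating carbon. The old link starts as C8-C6 at 1.44 Å at the reactant end of the path and then appears as C8-C6 at 1.48 Å at the transition state. For the new link I take the far end of the path, with C8-N1 at 1.36 Å at the product end of the path. Next comes C8-N1 at 2.07 Å at the transition state. On this new link, the forecast of 1.95 Å for C8-N1 was 0.12 Å too short, which counts as a hit.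

I leave the lengths and look at the electrons. Charges are IAO charges and bond orders are Wiberg bond orders in the IAO basis, at B3LYP-D3(BJ)/def2-SVP. The two ring bonds show a bond order of 0.34 for N1-O2 at the transition state and a bond order of 0.34 for C7-O5. Around the migrating carbon I find a bond order of 0.91 for C8-C6 and a bond order of 0.24 for C8-N1. The departing pair of atoms shows a bond order of 1.60 for O2-C7, and the isocyanate end shows a bond order of 1.40 for C6-O5.

What do the two ring oxygens carry? O2 starts with a charge of -0.21 e on O2 at the reactant end of the path, and then comes a charge of -0.34 e on O2 at the transition state. O5 starts with a charge of -0.29 e on O5 at the reactant end of the path, and then comes a charge of -0.43 e on O5 at the transition state.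

What motion crosses the saddle? The calculation has a single imaginary frequency of 463i cm-1. Of the stretching of the four forming and breaking bonds in the imaginary mode, N1-O2 makes up 42%. Of the stretching of the four forming and breaking bonds in the imaginary mode, C8-C6 makes up 0%.

How far has each bond come? N1-O2 has made 66% of its change in bond order at the transition state. C7-O5 has made 65% of its change in bond order. Along the path C7-O5 and N1-O2 change together. C8-N1 has made 20% of its change in bond order at the transition state. C8-C6 has made 18% of its change in bond order. Along the path the bonds change in one stage. On average the four forming and breaking bonds stand at 42% of their change in bond order at the transition state. On the place of the saddle along the path, the blind forecast that the transition state would be central holds: the saddle point is central.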